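Let us begin with the drawing, and I want you to read it with me: `COC[C:4]#[N+:3][N-:2]C.[CH2:1]=[O:5]>>COC[C:4]1=[N:3][N:2](C)[CH2:1][O:5]1`. Take the left-hand partner, `C[N-:2][N+:3]#[C:4]COC`. C4 carries a methoxymethyl group, and an ether oxygen stands two bonds away from C4, with a methylene carbon between them. C4 is joined by a triple bond to N3, and N3 bears the positive formal charge. N3 is joined to N2, which bears the negative formal charge and a methyl group. Read along this partner and you pass C4, N3 and N2 in a row, with a substituent at each end of the row and none on N3.

The other partner, `[CH2:1]=[O:5]`, is a carbonyl group with two hydrogens on its carbon: C1 is a methylene end, doubly bonded to O5.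

Now the right-hand side, `COC[C:4]1=[N:3][N:2](C)[CH2:1][O:5]1`. You find a ring of five atoms, and the formal charges are gone. Walk round it: C4, N3, N2, C1, O5, and back to C4. The methyl group is still on N2, and the methoxymethyl group is still on C4. Two bonds form: C4-O5 and N2-C1. O5-C1 drops to a single bond. C4-N3 is drawn triple on the left and double on the right. Each end of the row picks up one end of the carbonyl group: C4 takes the oxygen, and N2 takes the carbon.

As drawn, from left to right, this step is a 1,3-dipolar cycloaddition of a nitrile imine to a carbonyl group.

For energies and distances along the way, you turn to the calculation. Keep in mind that unless something else is named, an energy here is an electronic energy at B3LYP-D3(BJ)/def2-SVP in the gas phase and a barrier is counted from the complex of the two partners. For the bonds, the bond orders are of Wiberg's kind, in the IAO basis and the charges are IAO charges.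

Put your eye on C4 and O5, and on N2 and C1: 26% of the way along the stretch of the path in which the bonds change, the electronic energy at B3LYP-D3(BJ)/def2-SVP in the gas phase lies 4.9 kcal/mol above the complex of the two partners; C4-O5 measures 2.45 Å (bond order 0.08), N2-C1 measures 2.23 Å (0.23).

Where does the transition state lie? The transition state is reached at 42% of the stretch of the path in which the bonds change.

And how far have the two forming bonds come there? Early or late is judged here by the bond orders: on average the two forming bonds have come 24% of their way at the transition state (early under 40%, late over 60%), which makes it early; the place on the way, in per cent of the stretch, is a second measure.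

How high is the barrier? The calculation gives a 6.0 kcal/mol barrier above the complex of the two partners, in electronic energy at B3LYP-D3(BJ)/def2-SVP in the gas phase. Beside it stands a 6.6 kcal/mol barrier above the complex of the two partners, in electronic energy at ωB97M-V/def2-TZVP//B3LYP-D3(BJ)/def2-SVP in the gas phase.

The path runs in one stage.

Turn to the same two pairs of atoms, C4 with O5 and N2 with C1: 74% of the way along the stretch of the path in which the bonds change, the electronic energy at B3LYP-D3(BJ)/def2-SVP in the gas phase lies 9.4 kcal/mol below the complex of the two partners; C4-O5 measures 1.83 Å (bond order 0.61), N2-C1 measures 1.72 Å (0.77).

The point at 74% of that stretch is not the path's end: its energy stands 38.3 kcal/mol above the minimum at the product end of the path. The calculation puts the step at a -47.7 kcal/mol reaction energy between the minima at the two ends of the path, in electronic energy at B3LYP-D3(BJ)/def2-SVP in the gas phase.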